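`C[CH:9]=[CH2:1].N[CH:8](N)[CH3:2]`

Two bonds have to be made, C9-H8 and C1-H2, and two have to be broken, H8-C8 and H2-C2. The hydrogen atoms H8 and H2 start on neighbouring carbon atoms of `N[CH:8](N)[CH3:2]`: H8 on C8, the carbon that carries both amino groups, and H2 on the methyl carbon C2. They end on the two alkene carbon atoms of `C[CH:9]=[CH2:1]`, the former H8 on the methyl-bearing C9 and the former H2 on the terminal C1. As drawn, C8-C2 rises to a double bond in `N[C:8](N)=[CH2:2]`, while C9-C1 drops to a single bond in `C[CH2:9][CH3:1]`. The whole change reads `C[CH:9]=[CH2:1].N[CH:8](N)[CH3:2]>>N[C:8](N)=[CH2:2].C[CH2:9][CH3:1]`. At the saddle point the reacting atoms C8, H8, C9, C1, H2 and C2 form a ring of six atoms. The saddle point and the minima on both sides of it were optimised at B3LYP-D3(BJ)/def2-SVP; every other level enters as a single point on those geometries.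

Two questions are open. How high is the barrier of this double hydrogen transfer, and how does the number depend on the level that is named with it? Before any energy the convention has to be fixed: the level is B3LYP-D3(BJ)/def2-SVP in the gas phase and the energies are given in electronic energy, unless something else is named; a barrier is counted from the separated molecules. The geometry's own level yields a barrier in electronic energy above the separated molecules at B3LYP-D3(BJ)/def2-SVP in the gas phase that comes to 41.6 kcal/mol. The levels are then taken in the order of their names. For the same step the calculation finds a barrier in electronic energy above the separated molecules at B3LYP/def2-SVP//B3LYP-D3(BJ)/def2-SVP in the gas phase that comes to 47.4 kcal/mol. Next comes a barrier in electronic energy above the separated molecules at M06-2X/def2-TZVP//B3LYP-D3(BJ)/def2-SVP in the gas phase that comes to 52.0 kcal/mol. The remaining level returns a barrier in electronic energy above the separated molecules at ωB97M-V/def2-TZVP//B3LYP-D3(BJ)/def2-SVP in the gas phase that comes to 52.7 kcal/mol.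

What does the exchange of hydrogen atoms yield between the two sides? The optimisation level has a -12.2 kcal/mol reaction energy in electronic energy between the separate, relaxed molecules of the two sides at B3LYP-D3(BJ)/def2-SVP in the gas phase. The second level in the list has a -12.4 kcal/mol reaction energy in electronic energy between the separate, relaxed molecules of the two sides at B3LYP/def2-SVP//B3LYP-D3(BJ)/def2-SVP in the gas phase. The third single point comes out with a -10.3 kcal/mol reaction energy in electronic energy between the separate, relaxed molecules of the two sides at M06-2X/def2-TZVP//B3LYP-D3(BJ)/def2-SVP in the gas phase. The fourth has a -10.1 kcal/mol reaction energy in electronic energy between the separate, relaxed molecules of the two sides at ωB97M-V/def2-TZVP//B3LYP-D3(BJ)/def2-SVP in the gas phase.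

The shifts of the barrier against the geometry's own level come in the same order. In electronic energy in the gas phase, the change from B3LYP-D3(BJ)/def2-SVP to B3LYP/def2-SVP//B3LYP-D3(BJ)/def2-SVP raises the barrier, counted from the separated molecules, by 5.8 kcal/mol. In electronic energy in the gas phase, the change from B3LYP-D3(BJ)/def2-SVP to M06-2X/def2-TZVP//B3LYP-D3(BJ)/def2-SVP raises the barrier, counted from the separated molecules, by 10.4 kcal/mol. In electronic energy in the gas phase, the change from B3LYP-D3(BJ)/def2-SVP to ωB97M-V/def2-TZVP//B3LYP-D3(BJ)/def2-SVP raises the barrier, counted from the separated molecules, by 11.1 kcal/mol.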